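In `[Cl:4][C:6][Cl:2].COC(=O)OC[C:7]#[CH:9]>>COC(=O)OC[C:7]1=[CH:9][C@@:6]1([Cl:4])[Cl:2]` the bonds to be made are C6-C9 and C6-C7, and C9-C7 drops from a triple to a double bond; no bond is drawn as broken outright. As drawn, from left to right, this step is an addition of a singlet carbene to an alkyne (a cyclopropene forms). The carbene, `[Cl:4][C:6][Cl:2]`, is dichlorocarbene: its one carbon, C6, carries Cl4 and Cl2 and no other atom. As drawn, C6 is neutral and has two neighbours, and it is the one atom of this molecule that takes on new bonds. The bonds from C6 to Cl4 and Cl2 are drawn as single bonds in both the carbene and the product. The alkyne, `[CH:9]#[C:7]COC(=O)OC`, is a carbonate ester with a terminal triple bond. Its triple bond joins C7 and C9. C9 is the terminal carbon and bears one hydrogen. C7 is the internal carbon and bears a methylene group, whose oxygen leads on to the carbonyl carbon of a carbonate; the second single-bonded oxygen of that carbonate carries a methyl group. C6 thus meets two alkyne carbons that carry different substituents. The carbonate stands one methylene group away from the triple bond, and none of its bonds is among those that change. The product, `COC(=O)OC[C:7]1=[CH:9][C:6]1([Cl:4])[Cl:2]`, has a new three-membered ring of C6, C7 and C9, with its double bond between C7 and C9. C6 is now a ring carbon bearing both chlorines, C7 bears the methylene group, and C9 bears its hydrogen. The geometries come from B3LYP-D3(BJ)/def2-SVP; the barriers, electronic energies in the gas phase, count from the complex of the two partners. Counted from the separated molecules this step's barrier at B3LYP-D3(BJ)/def2-SVP is negative, -1.4 kcal/mol: the two first bind to a complex 4.9 kcal/mol below them, and the saddle point still lies below where they started; so the barriers here count from that complex. Keep basis-set superposition in mind: with a double-zeta basis, partners that sit close use each other's basis functions, so the complex and the saddle point both come out a few kcal/mol too low relative to the separated molecules. The barrier of this step: 3.5 kcal/mol at B3LYP-D3(BJ)/def2-SVP; 7.6 kcal/mol at ωB97M-V/def2-TZVP; the move, +4.1 kcal/mol. Over 111 steps of the class, computed alike, that change has a median of +3.5 kcal/mol; its middle eight tenths run from +2.4 kcal/mol to +5.5 kcal/mol: this step lies inside that span. The barrier at B3LYP-D3(BJ)/def2-SVP with the class's median added came within 2.0 kcal/mol of the barrier at ωB97M-V/def2-TZVP in eight of ten or more of these steps: allow for as much on a next step of the class. For this step the sum is 7.0 kcal/mol and the barrier at ωB97M-V/def2-TZVP 7.6 kcal/mol: 0.6 kcal/mol apart, within the allowance; without the median added the miss is 4.1 kcal/mol; this step is one of the 111 steps counted.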